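The groups next to the metal open this case, which pairs a ruthenium complex with an aldehyde on a fused imidazole and thiazole ring system: `Fc1cccc(F)c1-c1nc2sccn2c1[CH:3]=[O:4].[RuH:6]<-1<-2<-3<-4<-5<-6(<-[c]7([cH]6[c]5([cH]2[c]4(C)[cH]37)C)C)[N](CC[NH2:1]1)S(c1ccc(C)cc1)(=O)=O>>Fc1cccc(F)c1-c1nc2sccn2c1[CH2:3][OH:4].[Ru:6]<-1<-2<-3<-4<-56(<-[cH]7[c]5([cH]1[c]4([cH]3[c]27C)C)C)[N](CC[NH:1]6)S(c1ccc(C)cc1)(=O)=O`

In the starting complex Ru6 bears mesitylene and a tosylated ethylenediamine, with H6 on Ru6 and H1 on N1. What happens here is the reduction of a carbonyl group by a ruthenium hydride and the amine bound beside it. In the drawing C3-H6 and O4-H1 form while Ru6-H6 and N1-H1 break. The neural network potential OrbMol v2 supplied energies and structures. The aldehyde at C3 sits on the imidazole ring, beside a ring carbon that bears a difluorophenyl group.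

The forecaster had the drawing, the kind of step, the method and a note on the starting form, but no number. The forecaster took the centre for a neutral, electron-rich hydride, and it reasoned that the three methyl groups of the mesitylene ring pushed density onto Ru6 and made H6 a good hydride donor. It judged that the tosyl group, by pulling density from its own nitrogen, stabilised the amido product and made H1 fairly acidic, and it expected an outer-sphere six-membered arrangement to work well, with N1-H1 hydrogen bonded to O4 as H6 moved to C3. It reasoned that the electron-rich fused ring donated into C3 and that the difluorophenyl group added mild withdrawal and some crowding, and it expected a barrier slightly above that of a plain aromatic aldehyde, though still a low one. It also allowed for a start already held together by a hydrogen bond. It expected hydride transfer to run ahead of proton transfer, with H1 moving late, at a fairly early to central saddle point. It judged that the lost carbonyl conjugation and the cost of the amido were roughly offset by the new carbon-hydrogen and oxygen-hydrogen bonds, with the alcohol still hydrogen bonded to the amido nitrogen, and it expected a slightly uphill step.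

OrbMol v2 approximates ωB97M-V/def2-TZVPD, and a small network taught at this level on like steps corrected the electronic energies. At the start and at the end the two molecules make up a single complex. Values are gas-phase electronic energy, counted from the starting minimum. The step passes over an 18.2 kcal/mol barrier and leaves a barrier that comes to 12.4 kcal/mol for the way back. The start is one located arrangement of the partners, in one conformer, which need not be the lowest. The guess for the barrier, 8.0 kcal/mol, proved 10.2 kcal/mol too low. The second minimum sits 5.8 kcal/mol above the first, and on the end minus the start the forecaster offered 2.0 kcal/mol, which is 3.8 kcal/mol too low. Electronic energies hold no zero-point energy, while a hydrogen moves in this step.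

The hydride still bridges metal and carbon at the saddle point, nearer to carbon, while the proton is on the move. At the saddle point C3-H6 stands at 1.22 Å, and on C3-H6 at the saddle point the forecaster said 1.55 Å, which is 0.33 Å too long. Ru6-H6 is 1.94 Å in the transition state, and the guess of 1.74 Å for Ru6-H6 in the transition structure ended up 0.20 Å too short. At the transition state O4-H1 is 1.34 Å, and N1-H1 is 1.16 Å at the saddle. Ru6, H6, C3, O4, H1 and N1 make up the six-membered ring of this arrangement. The angle Ru6-H6-C3 is 150° at the saddle point, and the angle N1-H1-O4 is 168° in the transition state. At the saddle point O4-C3 measures 1.32 Å, and Ru6-N1 measures 2.08 Å in the transition state. Bond lengths at the start and the end are left out, as too few were checked. The path runs through to the alcohol, and it is less sure that no ion pair, with the hydride alone moved, lies on the way behind a saddle point of its own.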